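The bonds to be made in `O=C[C:8]#[N+:6][S-:4].CO[C:9]1=[CH:7]CCCC1=O>>CO[C@:9]12C(=O)CCC[C@H:7]1[C:8](C=O)=[N:6][S:4]2` are C8-C7 and S4-C9. In the same step C8-N6 drops to a double bond and C7-C9 drops to a single bond, and no bond breaks outright. The case is read here from its two partners as drawn. In `O=C[C:8]#[N+:6][S-:4]`, a nitrile sulfide, a formyl group stands on C8, C8 is triply bonded to N6, and N6 is bonded to S4; N6 carries a formal positive charge and S4 a formal negative one. The other partner, `COC1=CCCCC1=O`, is a six-membered ring ketone. In the labelled drawing `CO[C:9]1=[CH:7]CCCC1=O`, C9 bears the methoxy group and stands next to the ketone carbon, while C7 is the ring carbon that carries a hydrogen and shares the double bond with C9. The ends of the nitrile sulfide are C8 and S4, and the ends of the ring double bond are C7 and C9, so the labels pair C8 with C7 and S4 with C9. Sulfur thus lands on the carbon that bears the methoxy group, and the carbon with the formyl group lands on the carbon with the hydrogen. The product, `CO[C@@:9]12[S:4][N:6]=[C:8](C=O)[C@@H:7]1CCCC2=O`, is a bicycle: the six-membered ring with its ketone is fused to a five-membered ring that holds sulfur and nitrogen. C7 and C9 each carry four single bonds in it, and both are stereocentres as drawn; C8 keeps the formyl group, and N6 and S4 have lost their formal charges. The drawings settle which atoms end up joined; they leave open how the two new bonds share the passage over the saddle point, and that is left open here too. How high is that saddle point over the complex of the two partners?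

Energies are electronic, at B3LYP-D3(BJ)/def2-SVP; the barrier is counted from the complex of the two partners; each number in a solvent rests on single points at the gas-phase geometries and is set against the gas phase; 0.5 kcal/mol or less counts as about the same. For this step the calculation finds a barrier of 3.2 kcal/mol in the gas phase. With the conductor-like model, acetonitrile raises the barrier by 1.6 kcal/mol; toluene raises it by 0.8 kcal/mol. With SMD, acetonitrile raises the barrier by 1.7 kcal/mol; toluene raises it by 1.1 kcal/mol. The conductor-like model and SMD lie within 0.5 kcal/mol of each other in the barrier, for each solvent. The charges are IAO charges. The labelled atoms as drawn are the formyl-bearing carbon C8, the nitrogen N6 and the sulfur S4 of the nitrile sulfide and the ring carbons C7 and C9 of the ketone; at them C8-C7 and S4-C9 form, C8-N6 drops to a double bond and C7-C9 drops to a single bond. Signs aside, the labelled atoms bear about as much charge at the transition state as at the reactant end of the path. Of every 100 steps computed alike whose labelled atoms bear about as much charge, signs aside, at the transition state, acetonitrile in the conductor-like model lowers the barrier in 46, leaves it about the same in 36 and raises it in 18: this step is one of the 18 with the higher barrier; in SMD acetonitrile raises this step's barrier.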